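`[C-:7]#[O+:1].C=[CH:9]/[C:8](C)=N\O`

Let us put the bonds on the board. C7-C8 forms and C7-C9 forms, and C8-C9 breaks. C7 is the carbon of carbon monoxide, `[C-:7]#[O+:1]`, and it carries O1. C8 and C9 are neighbours in the other partner, `C=[CH:9]/[C:8](C)=N\O`: C8 is the oxime carbon, which also bears a methyl group, and C9 is the inner carbon of the vinyl group. In the product, `C=[CH:9][C:7](=[O:1])/[C:8](C)=N\O`, C7 stands between these two atoms as a ketone carbon, so the net event is an insertion of one carbon atom into a carbon-carbon single bond. C7, C8 and C9 make a three-membered ring of reacting atoms, and O1 hangs outside it on C7.

What do we want to know? Do the three bonds change together, or one after the other? Where on the path does the transition state lie? And how high is the climb?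

We need a yardstick for the bonds as we go along: the bond orders are of Wiberg's kind, in the IAO basis and the charges are IAO charges. We also need a convention for the energies: barriers are counted from the complex of the two partners; unless something else is named they are given in electronic energy, in the gas phase, at B3LYP-D3(BJ)/def2-SVP.

Now we walk from the reactant end. We stop at a point in the opening part of the stretch and look at all three sides of the triangle, asking which of the two contacts of C7 is there and what the old bond between C8 and C9 looks like. In the calculation, 24% into the stretch of the path in which the bonds change, the electronic energy at B3LYP-D3(BJ)/def2-SVP in the gas phase stands at 57.2 kcal/mol above the complex of the two partners; C7-C8 is 1.68 Å long (bond order 0.61), C7-C9 is 2.32 Å long (0.11), C8-C9 is 1.52 Å long (0.94).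

That leads to the question of sequence. For the two new bonds of C7, along the path C7-C8 changes before C7-C9. For the new bond to the oxime carbon and the old bond, along the path C7-C8 changes before C8-C9. What of the remaining pair? Here along the path C8-C9 and C7-C9 change together, and along the path the bonds change in one stage.

Next we look for the top. On this path the transition state comes at 45% of the stretch of the path in which the bonds change. How high is it? The geometry's own level gives a barrier in electronic energy above the complex of the two partners at B3LYP-D3(BJ)/def2-SVP in the gas phase that comes to 76.5 kcal/mol. A single-point energy on the same structures yields a barrier in electronic energy above the complex of the two partners at ωB97M-V/def2-TZVP//B3LYP-D3(BJ)/def2-SVP in the gas phase that comes to 82.2 kcal/mol.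

Beyond the top we go to the product end of the stretch. What there is to look at now is the same triangle once again: the two bonds that hold C7 in the chain, the distance between C8 and C9, and the energy at which the path stands there. At that end, 100% into the stretch of the path in which the bonds change, the electronic energy at B3LYP-D3(BJ)/def2-SVP in the gas phase stands at 9.4 kcal/mol above the complex of the two partners; C7-C8 is 1.52 Å long (bond order 0.91), C7-C9 is 1.51 Å long (0.96), C8-C9 is 2.38 Å long (0.03).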